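Which bonds have to be made and broken, by atom label, in `CC(=O)/[CH:8]=[N+:9](/C)[O-:5].[CH2:4]=[CH2:6]>>CC(=O)[C@H:8]1[N:9](C)[O:5][CH2:6][CH2:4]1`? The step drawn here, read from left to right, is a 1,3-dipolar cycloaddition of a nitrone to an alkene. Two bonds have to be made and two carbon-carbon or carbon-nitrogen double bonds given up: C8-C4 forms, O5-C6 forms, C8-N9 drops to a single bond and C4-C6 drops to a single bond. The nitrone `CC(=O)/[CH:8]=[N+:9](/C)[O-:5]` carries a formal positive charge on N9 and a formal negative charge on O5; N9 also bears a methyl group, and C8 bears one hydrogen and an acetyl group. The alkene `[CH2:4]=[CH2:6]` is ethene, with two methylene ends, C4 and C6. In the product `CC(=O)[C@H:8]1[N:9](C)[O:5][CH2:6][CH2:4]1`, N9 and O5 are formally neutral and stand in a five-membered ring with C6, C4 and C8, and C8 is a stereocentre. In the transition state, the acetyl carbonyl group is s-trans to the reacting C8-N9 double bond. The zero of every barrier is the separated molecules; one level serves throughout, B3LYP-D3(BJ)/def2-SVP, and the energies are electronic; no structure was relaxed in a solvent model: each such model acts on the gas-phase geometries as they are. The barrier of this step is 8.6 kcal/mol in the gas phase, 9.8 kcal/mol in a conductor-like polarizable continuum model of toluene; the shift with the change of medium is +1.2 kcal/mol. Among the steps counted for the class, 489 in all, this change of medium moves the barrier by +1.6 kcal/mol in the median; +0.9 kcal/mol to +2.4 kcal/mol covers eight of ten steps; this step, itself counted, lies within that span. If a further step of this class is in question, the class's rule gives that step's barrier in the conductor-like model of toluene as the one in the gas phase plus 1.6 kcal/mol, in most cases within 0.8 kcal/mol, the span's greatest distance from the median; the margin tells how well the one medium's barrier can stand in for the other's, nothing on the continuum model's accuracy. Taking this step as the case, 8.6 kcal/mol plus 1.6 kcal/mol is 10.2 kcal/mol; in the conductor-like model of toluene the calculation finds 9.8 kcal/mol, and that leaves 0.4 kcal/mol, inside the margin; without the 1.6 kcal/mol of the rule the gap is 1.2 kcal/mol.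

How often such an estimate holds was counted on some computed cases of the class; for further cases it may hold less often.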